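`C[C:1]1(C)[S:7][CH:3]=[CH:8][CH:6]=[C:4]1c1ccc(Br)cc1`

What has to happen to S7-C1, S7-C3, C1-C4, C4-C6, C6-C8 and C8-C3 in `C[C:1]1(C)[S:7][CH:3]=[CH:8][CH:6]=[C:4]1c1ccc(Br)cc1>>C[C:1](C)=[C:4](c1ccc(Br)cc1)/[CH:6]=[CH:8]\[CH:3]=[S:7]`? As drawn, from left to right, this step is a six-electron ring opening of a 2H-thiopyran, in which the bond from sulfur to the saturated ring carbon breaks, to an open-chain thiocarbonyl compound with a cis middle double bond.

What does the reactant carry at these atoms? Its six-membered ring runs S7, C1, C4, C6, C8, C3 and back to S7, with one sulfur and five carbons. C1 is the saturated carbon: it bears two methyl groups and is bonded to S7 and C4. C4 bears the para-bromophenyl group and is double-bonded to C6. C3 and C8 are joined by the second ring double bond, and C3, C6 and C8 each bear one hydrogen.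

Which bond is lost? S7-C1 breaks, and the ring is gone. No new bond joins two atoms that were apart in the reactant.

What becomes of the bonds left in the former ring? S7-C3 rises to a double bond, C1-C4 rises to a double bond and C6-C8 rises to a double bond. C4-C6 drops to a single bond, and C8-C3 drops to a single bond.

What is new in the product? The open chain `C[C:1](C)=[C:4](/[CH:6]=[CH:8]\[CH:3]=[S:7])c1ccc(Br)cc1` ends in a thiocarbonyl group, S7 on C3, at one end and in C1, with its two methyl groups, at the other.

Barriers from the reactant at its lowest located minimum, in electronic energy, in the gas phase, on geometries optimised at B3LYP-D3(BJ)/def2-SVP. 22.6 kcal/mol at B3LYP-D3(BJ)/def2-SVP, 30.6 kcal/mol at ωB97M-V/def2-TZVP: this step's barrier moves by +8.0 kcal/mol between the two. The moves of 290 steps computed alike in its class have the median +8.0 kcal/mol; eight of ten of those steps lie between +7.2 kcal/mol and +8.5 kcal/mol: this step lies inside that span. For a next step of this class computed alike, add the class's median to its barrier at B3LYP-D3(BJ)/def2-SVP and allow 0.8 kcal/mol either way for the barrier at ωB97M-V/def2-TZVP: among the steps counted the allowance covered eight of ten or more. Taken as it is, this step's barrier at B3LYP-D3(BJ)/def2-SVP misses the one at ωB97M-V/def2-TZVP by 8.0 kcal/mol; counting the median in, the sum is 30.6 kcal/mol, the distance 0.0 kcal/mol: within the allowance. This step is itself among the 290 steps counted.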